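`CO[C:4](=[O:9])[N-:6][N+:3]#[C:2]c1ccc(C(F)(F)F)cc1>>CO[c:4]1[o:9][c:2](-c2ccc(C(F)(F)F)cc2)[n:3][n:6]1`

`CO[C:4](=[O:9])[N-:6][N+:3]#[C:2]c1cccnc1>>CO[c:4]1[o:9][c:2](-c2cccnc2)[n:3][n:6]1`

The two reactions shown share their class: either one, taken from left to right as drawn, is a ring closure of an N-acyl nitrile imine to a 1,3,4-oxadiazole.

The 4-(trifluoromethyl)phenyl member and the 3-pyridyl member share one reacting chain of atoms: O9 on C4, C4 bonded to N6, N6 bonded to N3, and N3 bonded to C2. On the left-hand side of each member this chain is open. C4 is the carbonyl carbon of a methyl ester, with a double bond to O9 and a methoxy group, N6 carries a negative formal charge, N3 carries a positive formal charge, and N3 is joined to C2 by a triple bond. The right-hand side of each member is a neutral five-membered ring of C2, N3, N6, C4 and O9, with the methoxy group on C4. The new bond is C2-O9, which closes the ring. C4-O9 drops to a single bond, N6-C4 rises to a double bond, and C2-N3 drops from a triple to a double bond. Every pair of atoms bonded on the left-hand side stays bonded on the right-hand side.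

The changed group is bonded directly to C2 on both sides of each reaction, so it stands on an atom whose bonds change. In the 4-(trifluoromethyl)phenyl member it is a benzene ring with a trifluoromethyl group opposite the ring carbon bonded to C2. In the 3-pyridyl member it is a pyridine ring with one ring carbon between its nitrogen and the ring carbon bonded to C2.

Right-hand side less left-hand side, taken between the reactant and the product, each at its lowest located minimum: that is either member's reaction energy; the level B3LYP-D3(BJ)/def2-SVP and the gas phase are common to the four reaction energies; which member has the lower, that is the more negative, reaction energy is said only for differences above 1.0 kcal/mol; the same structures, optimised at B3LYP-D3(BJ)/def2-SVP, are used for both kinds of energy, and the harmonic frequencies come from that level; free energy is meant at 298.15 K, with each molecule as an ideal gas at 1 atm.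

In electronic energy the reaction energy of the 4-(trifluoromethyl)phenyl member is -24.8 kcal/mol and that of the 3-pyridyl member -22.5 kcal/mol, so that the 4-(trifluoromethyl)phenyl member lies 2.3 kcal/mol lower.

The reaction energies in free energy are -21.0 kcal/mol (the 4-(trifluoromethyl)phenyl member) and -18.7 kcal/mol (the 3-pyridyl member): the 4-(trifluoromethyl)phenyl member is lower in reaction energy by 2.3 kcal/mol.

The difference, the 3-pyridyl member's reaction energy less the 4-(trifluoromethyl)phenyl member's, is what a formal exchange would cost or give: the 3-pyridyl member's reaction forwards together with the 4-(trifluoromethyl)phenyl member's backwards.

On going from electronic energy to free energy the reaction energy of the 4-(trifluoromethyl)phenyl member shifts by +3.8 kcal/mol, the one of the 3-pyridyl member by +3.8 kcal/mol: the difference stays at +2.3 kcal/mol, the same to the tenth.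

The count for this class covers 56 pairs built from 53 reactions: 0.3 kcal/mol is the median size of a difference's change, 3.7 kcal/mol that of a reaction energy's shift; in eight pairs out of ten the change is 0.7 kcal/mol or less; a lower member can be named in electronic energy in 30 pairs: in free energy the same member is lower in 29, the other in none, and the call is too close in 1; this pair was itself counted.

For a pair of the class that was not counted, estimate the difference in free energy by the one in electronic energy; eight times out of ten the two lie within 0.7 kcal/mol; of the 30 ranked pairs the ranking survives in 29; single reaction energies are shifted at least twice as much, 3.7 kcal/mol against 0.3 kcal/mol in the median; agreement between the two settings is counted; the accuracy of the harmonic treatment is a separate matter.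

In this pair the difference is the same to the tenth at both settings, within the rule's 0.7 kcal/mol; and the 4-(trifluoromethyl)phenyl member keeps the lower reaction energy from electronic energy to free energy.

How often such an estimate holds was counted on some computed cases of the class; for further cases it may hold less often.

B3LYP-D3(BJ)/def2-SVP puts the electronic reaction energies too high: on the same geometries ωB97M-V/def2-TZVP gives -34.9 kcal/mol for the 4-(trifluoromethyl)phenyl member and -31.5 kcal/mol for the 3-pyridyl member.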